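`Br[c:3]1o[cH:8][cH:9][cH:5]1.C[C:7](C=O)=[CH2:6]`

Two bonds have to be made in this step: C3-C7 forms and C8-C6 forms. No bond of the drawn structures is given up altogether. The partners are the bromofuran `Br[c:3]1o[cH:8][cH:9][cH:5]1` and the unsaturated aldehyde `C[C:7](C=O)=[CH2:6]`. C3 is the ring carbon that carries the bromine, and C8 is the carbon on the other side of the ring oxygen. C7 bears both the methyl group and the aldehyde group, while C6 is the methylene end of the alkene. Within the furan, C3-C5 drops to a single bond, C9-C8 drops to a single bond, and C5-C9 rises to a double bond; in the alkene, C7-C6 drops to a single bond. The product is the oxygen-bridged bicycle `C[C@@:7]1(C=O)[C@:3]2(Br)O[C@@H:8]([CH:9]=[CH:5]2)[CH2:6]1`. At the saddle point the reacting atoms form a ring of six atoms, in the exo arrangement, with the aldehyde partner s-cis.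

The saddle point and the minima on both sides were optimised at B3LYP-D3(BJ)/def2-SVP in the gas phase; each further level enters as a single point on those structures. As for the convention of the energies, barriers are counted from the separated molecules; unless something else is named they are given in electronic energy, in the gas phase, at B3LYP-D3(BJ)/def2-SVP. How does the barrier of this one step differ among the levels applied to it? And what do the same levels give for the reaction energy?

The shifts are taken with the geometry's own level as the point of reference. Set against B3LYP-D3(BJ)/def2-SVP, B3LYP/def2-SVP//B3LYP-D3(BJ)/def2-SVP raises the barrier, counted from the separated molecules, by 10.0 kcal/mol, both in electronic energy in the gas phase. For the next level in the series, set against B3LYP-D3(BJ)/def2-SVP, PBE0-D3(BJ)/def2-TZVP//B3LYP-D3(BJ)/def2-SVP moves the barrier, counted from the separated molecules, by 0.0 kcal/mol, which counts as about the same, both in electronic energy in the gas phase. Set against B3LYP-D3(BJ)/def2-SVP, M06-2X/def2-TZVP//B3LYP-D3(BJ)/def2-SVP raises the barrier, counted from the separated molecules, by 5.7 kcal/mol, both in electronic energy in the gas phase. The remaining two levels share a name and differ in basis set. Set against B3LYP-D3(BJ)/def2-SVP, ωB97X-D/def2-SVP//B3LYP-D3(BJ)/def2-SVP raises the barrier, counted from the separated molecules, by 3.5 kcal/mol, both in electronic energy in the gas phase. Set against B3LYP-D3(BJ)/def2-SVP, ωB97X-D/def2-TZVP//B3LYP-D3(BJ)/def2-SVP raises the barrier, counted from the separated molecules, by 7.0 kcal/mol, both in electronic energy in the gas phase.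

The barriers themselves come next, in the same order. At the geometry's own level the calculation finds a barrier of 16.8 kcal/mol in electronic energy above the separated molecules at B3LYP-D3(BJ)/def2-SVP in the gas phase. The single point that comes next has a barrier of 26.8 kcal/mol in electronic energy above the separated molecules at B3LYP/def2-SVP//B3LYP-D3(BJ)/def2-SVP in the gas phase. Then comes a barrier of 16.8 kcal/mol in electronic energy above the separated molecules at PBE0-D3(BJ)/def2-TZVP//B3LYP-D3(BJ)/def2-SVP in the gas phase, and after it a barrier of 22.5 kcal/mol in electronic energy above the separated molecules at M06-2X/def2-TZVP//B3LYP-D3(BJ)/def2-SVP in the gas phase. The last pair yields a barrier of 20.3 kcal/mol in electronic energy above the separated molecules at ωB97X-D/def2-SVP//B3LYP-D3(BJ)/def2-SVP in the gas phase and a barrier of 23.7 kcal/mol in electronic energy above the separated molecules at ωB97X-D/def2-TZVP//B3LYP-D3(BJ)/def2-SVP in the gas phase.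

What is shown here concerns these six levels and this one saddle point. The second question is taken up for the same six. The optimised structures have a reaction energy in electronic energy between the separate, relaxed molecules of the two sides at B3LYP-D3(BJ)/def2-SVP in the gas phase that comes to -9.2 kcal/mol. The first single point returns a reaction energy in electronic energy between the separate, relaxed molecules of the two sides at B3LYP/def2-SVP//B3LYP-D3(BJ)/def2-SVP in the gas phase that comes to 1.3 kcal/mol. Next stand a reaction energy in electronic energy between the separate, relaxed molecules of the two sides at PBE0-D3(BJ)/def2-TZVP//B3LYP-D3(BJ)/def2-SVP in the gas phase that comes to -13.6 kcal/mol and a reaction energy in electronic energy between the separate, relaxed molecules of the two sides at M06-2X/def2-TZVP//B3LYP-D3(BJ)/def2-SVP in the gas phase that comes to -10.0 kcal/mol. The series closes with a reaction energy in electronic energy between the separate, relaxed molecules of the two sides at ωB97X-D/def2-SVP//B3LYP-D3(BJ)/def2-SVP in the gas phase that comes to -14.7 kcal/mol and a reaction energy in electronic energy between the separate, relaxed molecules of the two sides at ωB97X-D/def2-TZVP//B3LYP-D3(BJ)/def2-SVP in the gas phase that comes to -9.7 kcal/mol.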